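`C[C:5](C)(O)[C:1](C)(C)[NH:8][CH:4]=O`

Four atoms make up the ring in which the bonds change at the saddle point of this step, C1, N8, C4 and C5, and the reaction as drawn is `C[C:5](C)(O)[C:1](C)(C)[NH:8][CH:4]=O>>C[C:5](C)(O)[CH:4]=O.C[C:1](C)=[NH:8]`. The steps classed with this one are steps that start from one molecule, taken from two public data sets and computed anew; they share one pattern of bonds with it: a carbon-carbon bond forms, a carbon-carbon bond breaks, a carbon-nitrogen bond breaks and a carbon-nitrogen single bond becomes a double bond. The class takes in which changing bonds share an atom and leaves out all else in a structure; in size the members go up to 10 non-hydrogen atoms.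

The starting molecule, `C[C:5](C)(O)[C:1](C)(C)[NH:8][CH:4]=O`, is a formamide and a tertiary alcohol in one. Its four reacting atoms lie along a chain in the order C5, C1, N8, C4, with C5 and C4 at the two ends and no bond between them. C5 carries the hydroxyl group and two methyl groups. C1 carries two further methyl groups and bears no hydrogen. N8 carries one hydrogen and links C1 to the formyl carbon C4, which bears a hydrogen of its own and a carbon-oxygen double bond. No atom in any of the three structures has a formal charge.

Four bonds change in this one step. C5-C4 forms and joins the two ends of the chain. C5-C1 breaks. N8-C4 breaks. C1-N8 rises to a double bond. Each of the four reacting atoms stands in two of these changing bonds. One molecule becomes two. The new bond C5-C4 gives the aldehyde `C[C:5](C)(O)[CH:4]=O`, in which the formyl carbon C4 is now attached to the alcohol carbon C5. The new double bond C1-N8 gives `C[C:1](C)=[NH:8]`, the imine of acetone, in which C1 bears two methyl groups and N8 one hydrogen.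

In this class one molecule passes through the saddle point; level, geometries and harmonic frequencies: B3LYP-D3(BJ)/def2-SVP; an ideal gas, 298.15 K, 1 atm; barriers count from the minimum at the reactant end of the path. A Gibbs free energy of activation adds to the electronic barrier the changes in zero-point energy, thermal enthalpy and, times minus the temperature, entropy. For this step the calculation gives 89.8 kcal/mol in electronic energy and 86.6 kcal/mol in free energy: its correction is -3.2 kcal/mol. Over 151 counted steps of the class: a median correction of -3.0 kcal/mol, -4.1 kcal/mol to -1.5 kcal/mol for four in five; this step's correction lies inside that range. The rule to carry over: electronic barrier less 3.0 kcal/mol gives the barrier in free energy, within 1.5 kcal/mol for at least four in five counted steps. Here: 86.8 kcal/mol with the median correction, 86.6 kcal/mol by the calculation: 0.2 kcal/mol apart, inside the margin.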